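Read the groups on the reacting atoms straight off the drawing: `C[S:4]C1CC1.N#Cc1ccc([C:1](=[O:8])[O:6][OH:7])cc1>>C[S@:4](C1CC1)=[O:7].N#Cc1ccc([C:1]([OH:8])=[O:6])cc1`. As drawn, from left to right, this step is an oxidation of a sulfide or thiophene at sulfur by a peracid. What does the sulfur carry? In `C[S:4]C1CC1`, S4 bears two carbon groups, a methyl group and a cyclopropyl group. The cyclopropyl group is a ring of three carbons. And what does the peracid carry? In `N#Cc1ccc([C:1](=[O:8])[O:6][OH:7])cc1`, C1 is the carbonyl carbon: it has a double bond to O8, a single bond to O6, and a bond to a benzene ring. The cyano group stands on that ring in the para position to C1. O6 is joined to O7 by the peroxide link, and O7 bears H7.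

Which bonds change? You can count two that form and two that break, and two more that change their order. S4-O7 forms, and the peroxide link O7-O6 breaks, so O7 passes from the peracid to the sulfur. O7-H7 breaks as well, and H7-O8 forms: the hydrogen leaves O7 and ends up on the oxygen that was the carbonyl oxygen. At C1, the bond C1-O8 drops to a single bond and C1-O6 rises to a double bond.

What is new on the right-hand side? In `C[S@:4](C1CC1)=[O:7]`, S4 now bears O7 and is drawn as a stereocentre, and `N#Cc1ccc([C:1]([OH:8])=[O:6])cc1` is the carboxylic acid, with O6 as its carbonyl oxygen and O8 as its hydroxyl oxygen. The methyl group, the cyclopropyl ring, the benzene ring and the cyano group all stand in the products as they stood in the reactants.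

Both barriers are electronic energies in the gas phase, counted from the complex of the two partners, on geometries from B3LYP-D3(BJ)/def2-SVP. From the separated molecules this step's barrier at B3LYP-D3(BJ)/def2-SVP reads -0.8 kcal/mol: the minus sign means that the saddle point lies below them; they first bind to a complex 10.5 kcal/mol below them, and from that complex the barriers here are counted. The depth of the complex is no sharp number here: in a double-zeta basis close partners borrow each other's basis functions, and that lowers both the complex and the transition state by a few kcal/mol against the separated molecules. This step's barrier reads 9.7 kcal/mol at B3LYP-D3(BJ)/def2-SVP and 7.9 kcal/mol at B3LYP-D3(BJ)/def2-TZVP, a move by -1.8 kcal/mol. In its class, 75 steps computed alike, the same change comes to -3.3 kcal/mol in the median and to between -4.7 kcal/mol and -2.0 kcal/mol in eight of ten: this step lies over the upper end of that span. Add the class's median to a barrier at B3LYP-D3(BJ)/def2-SVP: in eight of ten or more of these steps the sum lay within 1.4 kcal/mol of the barrier at B3LYP-D3(BJ)/def2-TZVP; on a next step of the class allow for as much. For this step the sum is 6.4 kcal/mol and the barrier at B3LYP-D3(BJ)/def2-TZVP 7.9 kcal/mol: 1.5 kcal/mol apart, outside the allowance; taken as it is, the barrier at B3LYP-D3(BJ)/def2-SVP misses that at B3LYP-D3(BJ)/def2-TZVP by 1.8 kcal/mol; this step is one of the 75 steps counted.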